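On seeing `[c:4]1([O-:6])c2c(cnc1C(=O)NCC1CC1)cccc2.[CH3:2][Br:1]>>c1cc2c(cc1)[c:4]([O:6][CH3:2])c(nc2)C(NCC1CC1)=O.[Br-:1]`, the forecaster reasoned that a methyl carbon and a good leaving group in bromide should make the demand of the step small. The drawing shows a substitution of halide by an aryloxide. As drawn, O6-C2 forms and C2-Br1 breaks. What has to be known? How high the barrier stands, and how long each of those two bonds is at the transition state.

Take the height. The forecaster expected the anion and the bromomethane to fall into an ion-dipole well, with the saddle point close to the energy of the separated partners. A small, hard oxygen anion would put the saddle under them, but the forecaster thought this nucleophile much tamer. It reasoned that the charge on O6 would spread into the fused ring system, helped by the ring nitrogen and the amide carbonyl. The amide hydrogen was thought to bind O6 in the reactant, and that contact should weaken at the saddle point. The forecaster concluded that the electronic saddle would lie slightly above the separated partners. The cost of joining two molecules into one should come on top, through lost translational and rotational entropy.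

Now the lengths. The forecaster assumed a fairly central saddle point. A weak, delocalised oxygen nucleophile should leave O6-C2 stretched well beyond its final length there, and C2-Br1 should show a clear stretch of its own.

Each of these claims needs a number before it can be weighed. OrbMol v2 (a neural network potential) yielded both energies and geometries. Barriers start from the separate molecules, in gas-phase free energy (low modes after Grimme, 298 K, 1 atm), if nothing else is said. How high, then, is the step? The calculation arrives at a barrier of 16.3 kcal/mol. The blind forecast of 13.0 kcal/mol for the barrier lies 3.3 kcal/mol under the calculated value. And what separates the two sides of the drawing? For the whole step there is a reaction energy that comes to -1.4 kcal/mol between the separated, relaxed molecules of both sides. The path started from one initial conformer.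

What can be said of the bonds at the transition state? Charges and Wiberg bond orders come from GFN2-xTB. The computed structure has O6-C2 with a bond order of 0.33 at the saddle, C2-Br1 with a bond order of 0.56 and C4-O6 with a bond order of 1.39.

Bond orders are one measure, and distances are the other. What of the bond that forms? The product has an O6-C2 length of 1.43 Å at the path's end, and the saddle point has O6-C2 measuring 2.00 Å at the saddle point. The forecast of 2.07 Å for O6-C2 is 0.07 Å longer than the calculated value. And the bond that breaks? The reactant has C2-Br1 at 1.96 Å at the reactant end, and the saddle point has C2-Br1 measuring 2.41 Å in the transition structure. The guess of 2.32 Å for C2-Br1 is 0.09 Å shorter than the calculated value. The potential approximates ωB97M-V with def2-TZVPD.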